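The question: which bonds change in the step `CC(N)([C:8](N)=[O:5])[CH:4](C)[CH2:2][OH:6]>>CC1(N)[C:8](N)([OH:5])[CH:4]1C.[O:6]=[CH2:2]`, and by how much is its barrier corrected? The ring of atoms in which the bonds change has six members at the saddle point: C4, C8, O5, H6, O6 and C2. The class of this step gathers steps that start from one molecule, drawn from two public data sets and recomputed at one level, in each of which, as here, a carbon-carbon bond forms, a hydrogen-oxygen bond forms, a carbon-carbon bond breaks, a hydrogen-oxygen bond breaks, a carbon-oxygen single bond becomes a double bond and a carbon-oxygen double bond becomes a single bond. In the steps of one class the same bonds change and the same ones share an atom; the members have at most 10 non-hydrogen atoms. The reactant `C[CH:4]([CH2:2][OH:6])C(C)(N)[C:8](N)=[O:5]` is an open chain with a primary amide group at one end and a primary alcohol at the other. C8 is the amide carbon: it bears an amino group and the doubly bonded O5, and it is joined to a quaternary carbon that carries a methyl group and a second amino group. That quaternary carbon is joined to C4, which bears a methyl group and one hydrogen. C4 is bonded to C2, a methylene carbon, and C2 bears O6, the alcohol oxygen, with H6 on it. C4 and C8 stand one carbon apart in the chain, and the new bond between them closes on that carbon. The C4-C2 bond breaks and the C4-C8 bond forms, while the O6-H6 bond breaks and the O5-H6 bond forms. C2-O6 rises to a double bond and C8-O5 drops to a single bond. New in `C[CH:4]1C(C)(N)[C:8]1(N)[OH:5]` is a three-membered carbon ring of C4, C8 and the quaternary carbon; C8 now bears a hydroxyl group, O5 with the former H6, next to its amino group, and C4 bears its methyl group and hydrogen. C2 and O6 end up as formaldehyde, `C=O`, a molecule of its own. B3LYP-D3(BJ)/def2-SVP, gas phase, for energies, geometries and harmonic frequencies alike; in this class one molecule passes through the saddle point, and both barriers count from the minimum at the reactant end of the path. The energy that vibrations keep at absolute zero, the zero-point energy, differs between starting point and saddle point: that difference is added to the electronic barrier. This step has an electronic barrier of 64.3 kcal/mol; with zero-point energy it stands at 60.7 kcal/mol: a correction of -3.6 kcal/mol. The class is counted over 162 steps: their median correction is -3.3 kcal/mol, and four in five of them fall between -4.6 kcal/mol and -2.2 kcal/mol; the step told here lies inside that range. The rule to carry over: electronic barrier less 3.3 kcal/mol gives the barrier with zero-point energy, within 1.3 kcal/mol for at least four in five counted steps. Tried on this step: 64.3 kcal/mol with 3.3 kcal/mol taken off comes to 61.0 kcal/mol; the calculation gives 60.7 kcal/mol: 0.3 kcal/mol off, inside the margin.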